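Given `C[C:4]1=[CH:5][S:7][C@@H:8]1Cl>>C/[C:4]([CH:5]=[S:7])=[CH:8]\Cl`, which bonds have to be made and broken among S7, C5, C4 and C8, and what does the calculation give for this step? As drawn, from left to right, this step is a four-electron ring opening of a 2H-thiete. S7-C8 breaks. S7-C5 rises to a double bond, C4-C8 rises to a double bond, and C5-C4 drops to a single bond. The reactant `C[C:4]1=[CH:5][S:7][C@@H:8]1Cl` is a four-membered ring of one sulfur and three carbons, with one double bond in it. In that ring C4 carries a methyl group, and C5 carries a hydrogen. C8 is a stereocentre bearing a hydrogen and a chlorine. The product `C/[C:4]([CH:5]=[S:7])=[CH:8]\Cl` is an open-chain thioaldehyde, with S7 as its terminal atom. Its chlorine on C8 is drawn on the same side of C4-C8 as the methyl group on C4, and the stereocentre is gone. The geometries come from B3LYP-D3(BJ)/def2-SVP and stay the same at both levels; by reaction energy is meant the difference between the reactant and the product, each at its lowest located minimum; electronic energies in the gas phase are used throughout. For this step the calculation gives a reaction energy of -6.8 kcal/mol at M06-2X/def2-TZVP and of -5.0 kcal/mol at ωB97M-V/def2-TZVP; the shift is +1.8 kcal/mol. In this class, with 106 steps counted, the median shift is +1.4 kcal/mol, with eight of ten between +0.6 kcal/mol and +2.1 kcal/mol; this step is among those counted and lies inside that span. Given a further step of the class, the estimate of the reaction energy at ωB97M-V/def2-TZVP is the value at M06-2X/def2-TZVP plus 1.4 kcal/mol, with a margin of 0.8 kcal/mol, that span's farthest reach from its median; the margin tells how well the one level can stand in for the other in this class, not how accurate either is; in this class the margin exceeds half of the median shift (0.8 kcal/mol against 1.4 kcal/mol): eight of ten counted steps shift the same way, by anything from +0.6 kcal/mol to +2.1 kcal/mol, so the rule gives the direction rather than the size. Applied to this step, the rule turns -6.8 kcal/mol into -5.4 kcal/mol (plus 1.4 kcal/mol), where ωB97M-V/def2-TZVP gives -5.0 kcal/mol; the two values lie 0.4 kcal/mol apart, inside the margin; if the 1.4 kcal/mol is left out, the gap comes to 1.8 kcal/mol.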